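The forecaster's first thought on seeing the two structures is that everything should happen in one cyclic sweep. Let us draw what it had in front of it: `[O:10]=[C:8]=[CH2:3].C[CH:6]([NH2:9])[NH2:1]>>[H]/[N:1]=[CH:6]\C.[CH3:3][C:8](=[O:10])[NH2:9]`. To fix names, partner A is `C[CH:6]([NH2:9])[NH2:1]`, which bears N1, H1, C6 and N9, and partner B is `[CH2:3]=[C:8]=[O:10]`, which bears C3, C8 and O10. Reading off the board, C8-N9 forms and C3-H1 forms, while H1-N1 breaks and N9-C6 breaks. The reacting atoms H1, N1, C6, N9, C8 and C3 make a ring of six. The products are the imine `[H]/N=C\C` and the amide `CC(N)=O`.

How does the forecaster go on from there? The forecaster reasoned that the central carbon of the cumulene would be strongly electrophilic, so that attack by the amino nitrogen should be easy. It expected the new carbon-nitrogen bond to be fairly short already at the saddle point, and it thought that this attack would push electrons toward the terminal carbon that takes the hydrogen. The forecaster judged the diamine side to be the reluctant one. It reasoned that cleaving the carbon-nitrogen single bond would be costly and would be repaid only as the imine double bond matures, which should require N1 to have let go of H1 to a good extent. The forecaster therefore expected the N-H bond to be clearly stretched. On the energy, the forecaster argued that making an amide and an imine should release a great deal, and it expected this to keep the barrier moderate despite the cleavage. The forecaster pictured a transition state balanced between the two sides.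

Now we turn to the calculation, geometry first. The saddle point it finds has C3-H1 at 1.80 Å and C8-N9 at 1.47 Å and H1-N1 at 1.11 Å and N9-C6 at 2.13 Å at the transition state. For reference on the breaking side, the calculation gives H1-N1 at 1.02 Å at the reactant end of the path and N9-C6 at 1.48 Å. On the forming side we have C3-H1 at 1.10 Å at the product end of the path and C8-N9 at 1.36 Å.

How far has each bond gone? A word on definitions before we answer: the charges are IAO charges and the bond orders are of Wiberg's kind, in the IAO basis, at B3LYP-D3(BJ)/def2-SVP. For the heavy-atom pair, C8-N9 has made 76% of its change in bond order at the transition state, and N9-C6 has made 66% of its change in bond order. For the hydrogen, H1-N1 has made 25% of its change in bond order, and C3-H1 has made 20% of its change in bond order. Across the ring, on average the four forming and breaking bonds stand at 47% of their change in bond order. The calculation also gives a synchronicity of 0.66 at the transition state. As for the course of events, the path runs in two stages through a single transition state, with no minimum between them. Within it, along the path C8-N9 changes before N9-C6, and along the path N9-C6 changes before H1-N1. For the hydrogen hand-over itself, along the path H1-N1 and C3-H1 change together. Electrons move between the fragments as well: partner A has given up 0.50 e of charge at the transition state.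

What is the height of the climb? Our convention for the board: barriers are counted from the separated molecules; unless something else is named they are given in electronic energy, in the gas phase, at M06-2X/def2-TZVP//B3LYP-D3(BJ)/def2-SVP. The calculation gives an 18.5 kcal/mol barrier in electronic energy above the separated molecules at M06-2X/def2-TZVP//B3LYP-D3(BJ)/def2-SVP in the gas phase. Beyond the saddle point it gives a reaction energy of -23.0 kcal/mol in electronic energy between the separate, relaxed molecules of the two sides at M06-2X/def2-TZVP//B3LYP-D3(BJ)/def2-SVP in the gas phase.

We can now go through the guesses one at a time. On the energy, the blind forecast of 28.0 kcal/mol for the barrier in electronic energy above the separated molecules at M06-2X/def2-TZVP//B3LYP-D3(BJ)/def2-SVP in the gas phase came out 9.5 kcal/mol too high. On where the saddle point lies along the path, the blind forecast that the transition state would be central holds: the transition state is central. On the bond to the cumulene carbon, the blind forecast of 1.60 Å for C8-N9 at the transition state came out 0.13 Å too long, which counts as a hit. On the bond that holds the hydrogen, the forecast of 1.25 Å for H1-N1 came out 0.14 Å too long, which counts as a hit.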